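`O=[C:5]=[CH:3]Cl.C1CO[CH:2]=[CH:8]C1>>O=[C:5]1[C@H:3](Cl)[C@H:8]2CCCO[C@@H:2]12`

`CS[CH:3]=[C:5]=O.C1CO[CH:2]=[CH:8]C1>>CS[C@@H:3]1[C:5](=O)[C@H:2]2OCCC[C@@H:8]12`

The two reactions shown share their class: either one, taken from left to right as drawn, is a [2+2] cycloaddition of a ketene with an alkene to a cyclobutanone.

The chloro member carries a chlorine atom on C3 where the methylthio member carries a methylthio group, bonded to C3 through sulfur. The left-hand side of each reaction holds two molecules: the substituted ketene, with C3 doubly bonded to C5, the carbon that bears the ketene oxygen, and the alkene, a six-membered ring with one oxygen atom, in which C2, bonded to that ring oxygen, is doubly bonded to C8. The right-hand side holds one molecule with two fused rings: a four-membered ring of C2, C5, C3 and C8, which shares C2 and C8 with the six-membered ring. In both members the right-hand side has two new bonds, C3-C8 and C5-C2. No connection between two atoms is lost; C3-C5 drops to a single bond, and C2-C8 drops to a single bond. The changed group sits directly on C3, an atom whose bonds change, on both sides. On the left-hand side C3 is the end of the ketene that bears the group. On the right-hand side C3 is a ring atom bonded to C5 and C8, and it bears the group there.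

The four numbers rest on the structures optimised in the gas phase; the reaction energies compared are electronic ones, from the single level B3LYP-D3(BJ)/def2-SVP; lower means more negative or less positive, and a lower member is named only where the two differ by more than 1.0 kcal/mol; either member's reaction energy is a difference between the separate, relaxed molecules of the two sides: right-hand side less left-hand side. For the reaction energy in the gas phase the calculation returns -27.1 kcal/mol for the chloro member and -19.9 kcal/mol for the methylthio member, so that the chloro member lies 7.2 kcal/mol lower. In a conductor-like polarizable continuum model of acetonitrile, -29.1 kcal/mol is computed as the reaction energy of the chloro member, -21.7 kcal/mol as that of the methylthio member; the two differ by 7.4 kcal/mol, with the chloro member the lower. The methylthio member's reaction energy less the chloro member's equals the energy of an exchange on paper, in which the methylthio member's reaction runs forwards and the chloro member's backwards. Putting the conductor-like model of acetonitrile in place of the gas phase shifts the chloro member's reaction energy by -2.0 kcal/mol and the methylthio member's by -1.8 kcal/mol; the difference between the two changes by 0.2 kcal/mol, from +7.2 kcal/mol to +7.4 kcal/mol. In this class, where 40 pairs of 53 reactions are counted, by size, reaction energies shift by 1.5 kcal/mol in the median and differences change by 0.5 kcal/mol; eight in ten differences change by no more than 0.8 kcal/mol; ranking is possible in the gas phase for 36 pairs: in the conductor-like model of acetonitrile the ranking comes out the same in 36, opposite in none, too close to call in none; this pair was itself counted for the class. For one more pair from the class, take the difference in the conductor-like model of acetonitrile to be its value in the gas phase: within 0.8 kcal/mol of that value eight times out of ten; the ranking is kept in 36 of 36 ranked pairs; for a single reaction energy the median shift is 1.5 kcal/mol: at least twice a difference's 0.5 kcal/mol; what is measured is the change of medium, not the error of the continuum model. Carried over unchanged, this pair's difference would be off by 0.2 kcal/mol, within the 0.8 kcal/mol allowed; in the gas phase as in the conductor-like model of acetonitrile, the lower reaction energy belongs to the chloro member.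

How often such an estimate holds was counted on some computed cases of the class; for further cases it may hold less often.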